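Notes for later, from the reactant end of the path: two separate molecules, with no bond between them yet. The step as drawn: `CN(C)C(=O)[CH:7]=[N+:2]=[N-:3].c1coc([C:5]#[CH:4])n1>>CN(C)C(=O)[C@@H:7]1[N:2]=[N:3][C:5](c2ncco2)=[CH:4]1`. As drawn, from left to right, this step is a 1,3-dipolar cycloaddition of a diazo compound to an alkyne.

Left partner to begin with. C7 carries one hydrogen and the dimethylamide group, and a double bond joins it to N2. N2 is doubly bonded to N3, with the formal plus charge on N2 and the formal minus charge on N3. In the right partner, a triple bond joins C5 to C4. C4 carries a hydrogen, and C5 carries a ring of five atoms holding one oxygen and one nitrogen.

Two bonds form: C7-C4 and N3-C5. On the product side, C7, N2, N3, C5 and C4 make up a new ring of five atoms. C7 there carries its hydrogen and the dimethylamide group and has single bonds to N2 and C4. C5 keeps its ring substituent and has a double bond to C4. As drawn, C7-N2 drops to a single bond, and C4-C5 goes from triple to double.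

Where on the path does the transition state lie? The transition state lies at 29% of the stretch of the path in which the bonds change. Its shape: the reacting atoms form a ring of five atoms, and it is s-trans, with the oxygen of the non-reacting carbonyl group on C7 on the side of its bond to C7 away from the double bond C7-N2.

Now the energies. Unless something else is named, an energy here is an electronic energy at B3LYP-D3(BJ)/def2-SVP in the gas phase, and a barrier is counted from the complex of the two partners. How high is the transition state? The climb comes out as a barrier of 21.2 kcal/mol in electronic energy above the complex of the two partners at B3LYP-D3(BJ)/def2-SVP in the gas phase. Right beside it stands a barrier of 23.1 kcal/mol in electronic energy above the complex of the two partners at ωB97M-V/def2-TZVP//B3LYP-D3(BJ)/def2-SVP in the gas phase.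

The bonds next. By bond order is meant the Wiberg bond order in the IAO basis. The two to watch are C7-C4 and N3-C5. Do they change together or one after the other? Along the path N3-C5 lags behind C7-C4. C7-C4 is half changed at 36% of the stretch of the path in which the bonds change, and N3-C5 is half changed at 63% of that stretch.

Take the atoms C7 and C4, then N3 and C5: 49% into the stretch of the path in which the bonds change, the electronic energy at B3LYP-D3(BJ)/def2-SVP in the gas phase stands at 11.3 kcal/mol above the complex of the two partners; C7-C4 is 1.78 Å long (bond order 0.76), N3-C5 is 2.31 Å long (0.42). Then N3-C5 is the bond to watch: 97% into that stretch the energy stands at -28.9 kcal/mol; C7-C4 is 1.51 Å long (bond order 1.01), N3-C5 is 1.58 Å long (0.96). The point at 97% of that stretch is not the path's end: its energy stands 13.3 kcal/mol above the minimum at the product end of the path. The step comes with a -42.2 kcal/mol reaction energy in electronic energy between the minima at the two ends of the path at B3LYP-D3(BJ)/def2-SVP in the gas phase.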